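`C=[CH:7][CH:4](N)[C:8](=C)[C:1](C)=[CH2:9]`

The carbon to look at is C4: it carries an amino group and one hydrogen, with a vinyl group on one side, whose inner carbon C7 bears H7, and on the other side C8, which carries a methylene group and is joined to C1, where a methyl group and the methylene end C9 sit: `C=[CH:7][CH:4](N)[C:8](=C)[C:1](C)=[CH2:9]>>C=[C:8]=[C:1](C)[CH3:9].C=[C:7]=[CH:4]N`. The class of this step gathers steps that start from one molecule, drawn from two public data sets and recomputed alike, in each of which, as here, a carbon-hydrogen bond forms, a carbon-carbon bond breaks, a carbon-hydrogen bond breaks, two carbon-carbon single bonds become double bonds and a carbon-carbon double bond becomes a single bond. The sorting looks at the changing bonds and at which of them share an atom, at nothing beyond in the molecule; the members hold up to 10 non-hydrogen atoms.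

The starting molecule has no ring and three carbon-carbon double bonds: one in the vinyl group, one on C8 and one between C1 and C9, with a single bond linking C8 to C1. One new bond appears as C9-H7 forms. H7-C7 breaks and C8-C4 breaks, and the second of these cuts the molecule in two. C4-C7 rises to a double bond, C1-C8 rises to a double bond, and C9-C1 drops to a single bond. At the saddle point the reacting atoms H7, C7, C4, C8, C1 and C9 form a ring of six atoms. Two allenes come out. In `C=[C:8]=[C:1](C)[CH3:9]`, C8 is the central carbon and C1 now bears two methyl groups, C9 being the new one. In `C=[C:7]=[CH:4]N`, C7 is the central carbon and C4 bears the amino group and one hydrogen.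

On geometries from B3LYP-D3(BJ)/def2-SVP throughout: electronic energies in the gas phase, with barriers from the minimum at the reactant end of the path. From M06-2X/def2-TZVP to ωB97M-V/def2-TZVP this step's barrier goes from 77.3 kcal/mol to 79.1 kcal/mol: by +1.8 kcal/mol. Over 50 steps of the class, computed alike, that change has a median of +1.3 kcal/mol; its middle eight tenths run from -0.1 kcal/mol to +2.0 kcal/mol: this step lies inside that span. Here the allowance outweighs the class's median move, +1.3 kcal/mol; take the barrier at M06-2X/def2-TZVP of a next step computed alike and add the median of its class; the barrier at ωB97M-V/def2-TZVP should lie within 1.4 kcal/mol of that: in the class itself that held for eight of ten or more of the steps. This step's own two misses: 1.8 kcal/mol with nothing added, 0.5 kcal/mol with the median added (78.6 kcal/mol against 79.1 kcal/mol); the second is within the allowance. This step is itself among the 50 steps counted.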